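What could the forecaster see, and what not? It saw the drawn reaction, `[H]/N=C(/N)[C:8](=[CH2:9])[CH2:3][O:6][CH3:4]>>[H]/N=C(/N)[C:8]([CH3:9])=[CH2:3].[O:6]=[CH2:4]`, the list of bonds that change, and the question put to it. It saw no length, no bond order and no energy.

What do the structures themselves say? The reactant `[H]/N=C(/N)[C:8](=[CH2:9])[CH2:3][O:6][CH3:4]` carries a methoxy group on the methylene carbon C3. C3 is bonded to C8, and C8 bears the amidine group and a double bond to the terminal carbon C9. Between reactant and products, C9-H4 forms, C4-H4 breaks and C3-O6 breaks. C4-O6 rises to a double bond, C3-C8 rises to a double bond, and C8-C9 drops to a single bond. The products are `[H]/N=C(/N)[C:8](=[CH2:3])[CH3:9]` and `[CH2:4]=[O:6]`. The reacting atoms H4, C4, O6, C3, C8 and C9 close a ring of six.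

How did the forecaster reason toward a barrier? The forecaster thought that no serious charge would build up in the ring. It reasoned that the height should depend on how much bond breaking is needed ahead of the payback from the new bonds. The forecaster judged fragmentations of this type to be thermally demanding. It thought the amidine group might trim the barrier slightly. The forecaster argued that the carbon-oxygen bond would have to stretch substantially ahead of the carbonyl group's help.

What did it picture at the saddle point? The forecaster pictured the hydrogen between its two carbons, somewhat closer to the one that gives it up. It expected the carbon-oxygen bond to be stretched beyond a normal single bond but not broken. The forecaster concluded that the transition state would be central.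

Bond orders (Wiberg, IAO basis) and IAO charges are ours, at B3LYP-D3(BJ)/def2-SVP on the geometries of the RGD1 data set. The saddle point and the energies are that set's own: electronic energies at B3LYP-D3/TZVP in the gas phase, each side as the set optimised it, each molecule on its own. The set assigned the saddle point to this reaction with a trained classifier, and it reports no path followed from it at a DFT level.

Where does the hydrogen sit? The optimised saddle point has C9-H4 measuring 1.42 Å at the transition state, beside C4-H4 measuring 1.33 Å. On the forming bond, the forecast of 1.45 Å for C9-H4 was 0.03 Å too long, which counts as a hit.

How stretched is the bond to oxygen? The same structure shows C3-O6 measuring 1.94 Å. The forecast of 1.95 Å for C3-O6 was 0.01 Å too long, which counts as a hit.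

How far have the three bonds come? In shares of bond order, C9-H4 has made 43% of its change in bond order, C4-H4 has made 46% of its change in bond order, and C3-O6 has made 54% of its change in bond order. On average the three forming and breaking bonds stand at 48% of their change in bond order. The ring as a whole has a synchronicity of 0.93 at the transition state. As to the look of the saddle point, the blind forecast that the transition state would be central holds: the transition state is central.

What of the two sides in energy? The fragmentation comes with a 6.6 kcal/mol reaction energy. For the way back the data set has a reverse barrier above the separate products that comes to 36.0 kcal/mol.

How high is the forward climb? The calculation finds a barrier above the reactant that comes to 42.6 kcal/mol. Against that number, the blind forecast of 44.0 kcal/mol for the barrier was 1.4 kcal/mol too high, which counts as a hit.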